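The structures of `[CH:1]#[CH:7].CC(C)O[BH:8]OC(C)C>>CC(C)O[B:8](OC(C)C)[CH:1]=[CH2:7]` put two isopropoxy groups on the reacting boron, B8, each bound to it through oxygen, and one hydrogen, H8, as its third neighbour. Next to each of those oxygens stands a carbon bearing two methyl groups and one hydrogen. The other molecule, the alkyne `[CH:1]#[CH:7]`, has C1 and C7 joined by a triple bond, and each of these carbons carries one hydrogen. The two ends of the alkyne are alike as drawn: only the labels tell C1 from C7. Neither molecule carries a formal charge. The step drawn here, read from left to right, is a hydroboration of an alkyne by a free monomeric borane, boron and hydrogen adding to one side over four centres. Between the named atoms, two bonds form and one breaks. C1-B8 forms, joining boron to one alkyne carbon. C7-H8 forms at the other alkyne carbon, and B8-H8 breaks: H8 passes from boron to C7. C1-C7, a triple bond in the alkyne, is a double bond in the product `[CH2:7]=[CH:1][B:8](OC(C)C)OC(C)C`, where C1 bears boron and one hydrogen, C7 bears two hydrogens, and B8 bears carbon in the place of H8. The two barriers are taken from the separated molecules; one level serves throughout, B3LYP-D3(BJ)/def2-SVP, for geometries and harmonic frequencies too; free energies are for ideal gases at 1 atm each, 298.15 K; in this class two molecules meet at the saddle point. A Gibbs free energy of activation adds to the electronic barrier the changes in zero-point energy, thermal enthalpy and, times minus the temperature, entropy. This step has an electronic barrier of 32.9 kcal/mol; in free energy it stands at 43.9 kcal/mol: a correction of +11.0 kcal/mol. +11.7 kcal/mol is the entropy term by itself: where two molecules moved and turned freely, one unit does so at the saddle point, and the rest has become vibration. 76 of this class's steps give a median correction of +13.5 kcal/mol; their middle four fifths span +10.9 kcal/mol to +14.5 kcal/mol; the step told here lies inside that range. On a further step of the class add 13.5 kcal/mol to the electronic barrier and keep a margin of 2.6 kcal/mol: that held in at least four of five counted steps. 32.9 kcal/mol plus 13.5 kcal/mol makes 46.4 kcal/mol; computed: 43.9 kcal/mol; the gap, 2.5 kcal/mol, lies inside the margin.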